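`O=C1CC[N+:1](=[CH2:5])[N-:4]1.C[CH:2]=[CH2:6]`

Let us begin with what both reactions share. The dipole is the same in each, `O=C1CC[N+:1](=[CH2:5])[N-:4]1`, with a methylene end at C5, a formal positive charge on N1 and a formal negative charge on N4. The alkene carries a methylene end, C6, in both reactions as well.

We put the methyl reaction on the board, `O=C1CC[N+:1](=[CH2:5])[N-:4]1.C[CH:2]=[CH2:6]>>C[C@@H:2]1[N:4]2C(=O)CC[N:1]2[CH2:5][CH2:6]1`, and beside it the cyclopropyl reaction, `O=C1CC[N+:1](=[CH2:5])[N-:4]1.C1CC1[CH:2]=[CH2:6]>>O=C1CC[N:1]2[CH2:5][CH2:6][C@H:2](C3CC3)[N:4]12`. In each drawing two bonds form, C5-C6 and N4-C2. On the drawn structures, C5-N1 drops to a single bond and C6-C2 drops to a single bond, and the formal charges are gone in the product.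

Now the one change: the group on C2 is methyl in one reaction and cyclopropyl in the other. C2 is itself a reacting atom, the carbon where N4-C2 forms. C6, the carbon of the other new bond, is its direct neighbour, so the group stands one atom away from C5-C6.

What does this change do to the barrier? And what do we find at each of the two new bonds? We start with the energy. Unless something else is named, barriers are counted from the separated molecules and given in electronic energy, in the gas phase, at ωB97M-V/def2-TZVP//B3LYP-D3(BJ)/def2-SVP. In the calculation, going from the methyl member to the cyclopropyl member lowers the barrier in electronic energy above the separated molecules at ωB97M-V/def2-TZVP//B3LYP-D3(BJ)/def2-SVP in the gas phase by 2.4 kcal/mol, from 10.1 kcal/mol to 7.7 kcal/mol.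

Now we look at each transition state. The computed shape is endo for the methyl member and endo for the cyclopropyl member. Bond orders are Wiberg bond orders in the IAO basis, at B3LYP-D3(BJ)/def2-SVP. We ask about N4-C2, at the carbon that carries the group, and then about C5-C6, at its neighbour: how long is each bond, and what share of its change in bond order has it made? The two members are about the same in the C5-C6 distance, the N4-C2 distance, the share of its change in bond order that C5-C6 has made and the share of its change in bond order that N4-C2 has made, all at the transition state.

Where on the path does the saddle point stand? The transition state is early in both members.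

And where does the step end? The reaction energy in electronic energy between the separate, relaxed molecules of the two sides at ωB97M-V/def2-TZVP//B3LYP-D3(BJ)/def2-SVP in the gas phase for the methyl member, -46.7 kcal/mol, and that for the cyclopropyl member, -47.5 kcal/mol, are about the same.

One further comparison of the two barriers remains. The barrier in electronic energy above the separated molecules at B3LYP-D3(BJ)/def2-SVP in the gas phase for the methyl member, 4.7 kcal/mol, is higher than that for the cyclopropyl member, 2.1 kcal/mol.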